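Which bonds change when this tetrazole gives off dinitrogen, and how high is the barrier of that step? The reaction as drawn, `C[n:7]1[n:5][n:6][c:4](-c2ccc(Cc3ccccc3)o2)[n:3]1>>C[N-:7][N+:3]#[C:4]c1ccc(Cc2ccccc2)o1.[N:5]#[N:6]`, has a methyl group on N7 and a furan ring on C4. As drawn, from left to right, this step is a loss of dinitrogen from a 2,5-disubstituted tetrazole to a nitrile imine.

The tetrazole is a five-membered ring of four nitrogens and one carbon. Read round the ring, the atoms run N7, N5, N6, C4, N3 and back to N7. N7 stands between N5 and N3 and carries the methyl group. C4 stands between N6 and N3 and is joined to a furan carbon next to the furan oxygen. The other furan carbon next to that oxygen bears a benzyl group, a methylene link to a phenyl ring. The methyl group, the furan and the benzyl group are drawn the same on both sides of the reaction.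

In a drawing of the tetrazole with localised bonds, N5-N6 and C4-N3 are double bonds and N3-N7 is a single bond. Two ring bonds break: C4-N6 and N7-N5. These two breaks free N5 and N6 from the ring as dinitrogen, and N5-N6 rises to a triple bond. No new bond joins atoms that were apart in the tetrazole. What remains is an open chain of N7, N3 and C4, in which C4-N3 rises to a triple bond. N7 now bears the methyl group, a single bond to N3 and a formal negative charge, N3 bears a formal positive charge, and C4 bears the furan.

Geometries from B3LYP-D3(BJ)/def2-SVP; on them electronic energies in the gas phase, barriers from the reactant at its lowest located minimum. This step's barrier is 50.2 kcal/mol at M06-2X/def2-TZVP and 50.8 kcal/mol at ωB97M-V/def2-TZVP: it moves by +0.6 kcal/mol. Over 125 steps of the class, computed alike, that change has a median of +1.2 kcal/mol; its middle eight tenths run from +0.7 kcal/mol to +1.9 kcal/mol: this step lies under the lower end of that span. What to allow for on a next step of this class computed alike: 0.7 kcal/mol around the barrier at M06-2X/def2-TZVP with the class's median added, as in eight of ten or more of these steps. This step's own sum, 51.4 kcal/mol, misses its barrier at ωB97M-V/def2-TZVP by 0.6 kcal/mol: within the allowance.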